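`c1csc([C:8]#[N+:9][O-:1])c1.COC[C:7]#[C:6]C`

Two bonds have to be made here, C8-C6 and O1-C7, and the drawing marks none to be broken outright: `c1csc([C:8]#[N+:9][O-:1])c1.COC[C:7]#[C:6]C>>COC[c:7]1[o:1][n:9][c:8](-c2cccs2)[c:6]1C`. The step drawn here, read from left to right, is a 1,3-dipolar cycloaddition of a nitrile oxide to an alkyne.

On the left stands `[O-:1][N+:9]#[C:8]c1cccs1`. A thiophene ring carries C8, C8 is triple-bonded to N9, and N9 holds O1, with a positive formal charge on N9 and a negative one on O1. The other partner is `C[C:6]#[C:7]COC`. Its C6 and C7 are joined by a triple bond; C6 carries a methyl group and C7 carries a methoxymethyl group. The labels pair the atoms off: C8 goes to C6, and O1 goes to C7.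

The product is `COC[c:7]1[o:1][n:9][c:8](-c2cccs2)[c:6]1C`, with a five-membered ring. Walking round that ring from O1, the atoms run N9, C8, C6, C7 and back to O1. The thiophene ring is on C8, the methyl group is on C6 and the methoxymethyl group is on C7. The ring holds the old links C8-N9, N9-O1 and C6-C7 alongside the two new ones. Nothing leaves: every atom of both partners is still there on the right of the arrow, and no extra reagent is drawn.

For anyone planning to make this ring, the height of the climb comes next. What follows is electronic energy at B3LYP-D3(BJ)/def2-SVP in the gas phase, with each barrier counted from the complex of the two partners, wherever nothing else is named. Charges are IAO charges and bond orders are Wiberg bond orders in the IAO basis. How high is the climb to the transition state? The calculation gives a 17.2 kcal/mol barrier at B3LYP-D3(BJ)/def2-SVP in the gas phase, in electronic energy, above the complex of the two partners. Beside it stands a 19.1 kcal/mol barrier at ωB97M-V/def2-TZVP//B3LYP-D3(BJ)/def2-SVP in the gas phase, in electronic energy, above the complex of the two partners.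

Where on the path does that transition state lie? The transition state is reached at 25% of the stretch of the path in which the bonds change. Early or late is judged here by the bond orders: on average the two forming bonds have come 19% of their way at the transition state (early under 40%, late over 60%), which makes it early; the place on the way, in per cent of the stretch, is a second measure. The path runs in one stage.

Further along the path, how far apart are C8 and C6, and O1 and C7? 51% into the stretch of the path in which the bonds change, the electronic energy at B3LYP-D3(BJ)/def2-SVP in the gas phase stands at 5.4 kcal/mol above the complex of the two partners; C8-C6 is 1.88 Å long (bond order 0.67), O1-C7 is 2.05 Å long (0.50).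

C8 is the carbon with the thiophene ring on it, and C6 is the one with the methyl group. What do C8-C6 and O1-C7 look like towards the close of the stretch? 99% into that stretch the energy stands at -51.3 kcal/mol; C8-C6 is 1.48 Å long (bond order 1.15), O1-C7 is 1.45 Å long (1.04). The path goes on beyond the point at 99% of that stretch: the energy there is still 22.0 kcal/mol above the minimum at the product end of the path. Across the step the calculation gives a -73.3 kcal/mol reaction energy at B3LYP-D3(BJ)/def2-SVP in the gas phase, in electronic energy, between the minima at the two ends of the path.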